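`CO[c:6]1o[cH:9][cH:2][cH:7]1.Fc1cc(F)cc([CH:4]=[O:5])c1`

Only one group differs between the two reactions: the aryl group on C4, the carbon of the aldehyde. It is 3,5-difluorophenyl in one member and 2-chlorophenyl in the other, `O=Cc1cc(F)cc(F)c1` against `O=Cc1ccccc1Cl`, and the partner `COc1ccco1` is common to both. For the 3,5-difluorophenyl member the reaction is drawn as `CO[c:6]1o[cH:9][cH:2][cH:7]1.Fc1cc(F)cc([CH:4]=[O:5])c1>>CO[C@@:6]12O[C@@H:9]([CH:2]=[CH:7]1)[C@H:4](c1cc(F)cc(F)c1)[O:5]2`, and for the 2-chlorophenyl member as `CO[c:6]1o[cH:9][cH:2][cH:7]1.Clc1ccccc1[CH:4]=[O:5]>>CO[C@@:6]12O[C@@H:9]([CH:2]=[CH:7]1)[C@H:4](c1ccccc1Cl)[O:5]2`.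

Two bonds form between the molecules, C9-C4 and C6-O5. The oxygen of the five-membered ring keeps its bonds to C6 and C9. In the same drawing C4-O5 drops to a single bond, C9-C2 and C7-C6 drop to single bonds, and C2-C7 rises to a double bond. At the transition state the reacting atoms form a ring of six atoms, exo in both members. The changed group stands directly on C4, an atom that gains a bond. The chlorine stands ortho to C4 on the aryl ring, the two fluorines meta to it.

What does this exchange do to the barrier? Do the two new bonds stand differently at the transition state? Where does each reaction end?

What follows is electronic energy at ωB97M-V/def2-TZVP on geometries from B3LYP-D3(BJ)/def2-SVP in the gas phase, with each barrier counted from the separated molecules, wherever nothing else is named. The calculation finds that from the 2-chlorophenyl member to the 3,5-difluorophenyl member the barrier in electronic energy above the separated molecules at ωB97M-V/def2-TZVP//B3LYP-D3(BJ)/def2-SVP in the gas phase goes up by 1.3 kcal/mol, from 13.5 kcal/mol to 14.8 kcal/mol.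

Now the transition states. Bond orders are Wiberg bond orders in the IAO basis, at B3LYP-D3(BJ)/def2-SVP. C9-C4 is the bond on the carbon that carries the changed group, and C6-O5 reaches the oxygen of the same aldehyde. How do the two stand against each other in each member? At the transition state of the 3,5-difluorophenyl member, C9-C4 is further along than C6-O5. At the transition state of the 2-chlorophenyl member, C6-O5 is less advanced than C9-C4. Set beside each other, the two members are about the same in the C9-C4 distance, the C6-O5 distance, the mean share of their change in bond order that the two forming bonds have made and the synchronicity, all at the transition state. Along the path, the transition state is central in both members.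

At the far end of the step stand the products, and here the reaction energy in electronic energy between the separate, relaxed molecules of the two sides at ωB97M-V/def2-TZVP//B3LYP-D3(BJ)/def2-SVP in the gas phase for the 3,5-difluorophenyl member, -4.7 kcal/mol, is higher than that for the 2-chlorophenyl member, -6.3 kcal/mol.

Does the gap between the barriers depend on the method behind the energies? Turning back to the barriers, the barrier in electronic energy above the separated molecules at B3LYP-D3(BJ)/def2-SVP in the gas phase for the 2-chlorophenyl member, 12.9 kcal/mol, is lower than that for the 3,5-difluorophenyl member, 14.2 kcal/mol.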